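Which bonds change in the step `CC(=O)c1ccc(C[C:3]#[CH:4])cc1.C[S:1][OH:2]>>CC(=O)c1ccc(C[C:3](=[CH2:4])[S@:1](C)=[O:2])cc1`, and how high is its barrier?

C4-H2 and C3-S1 have to form, and O2-H2 has to break. C4-C3 is drawn as a triple bond on the left and as a double bond on the right, and S1-O2 goes from a single bond to a double bond. The step drawn here, read from left to right, is a syn addition of a sulfenic acid to an alkyne over five centres, giving the vinyl sulfoxide. Partner A is `[CH:4]#[C:3]Cc1ccc(C(C)=O)cc1`, which bears C3 and C4, and partner B is `C[S:1][OH:2]`, which bears S1, O2 and H2.

H2 moves from O2 to the terminal carbon C4, which carries one hydrogen on the left and two on the right. S1 attaches to the inner carbon C3, which carries the methylene group linked to the benzene ring. That ring bears an acetyl group at its para position. S1 is bonded to a methyl group and to O2 on both sides of the drawing.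

Which partner gives electrons to the other? Looking at the frontier orbitals of the two molecules, the gap from the HOMO of partner B to the LUMO of partner A at B3LYP-D3(BJ)/def2-SVP, 4.4 eV, is smaller than the gap from the HOMO of partner A to the LUMO of partner B at B3LYP-D3(BJ)/def2-SVP, 6.8 eV. The bond orders are of Wiberg's kind, in the IAO basis and the charges are IAO charges, at B3LYP-D3(BJ)/def2-SVP. In the computed structure, partner B has given up 0.17 e of charge at the transition state.

What length does each reacting bond have at the transition state? The optimised structure has 1.45 Å for C4-H2 and 2.37 Å for C3-S1 and 1.16 Å for O2-H2 at the transition state. The ends of the path hold an O2-H2 distance of 0.98 Å at the reactant end of the path, a C4-H2 distance of 1.10 Å at the product end of the path and a C3-S1 distance of 1.84 Å.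

How far has each bond come? The bond order of C4-H2 at the transition state, 0.36, and that of C3-S1, 0.39, are about the same. For the bond that breaks, the same structure has an O2-H2 bond order of 0.52 at the transition state. Between the two alkyne carbons stands a C4-C3 bond order of 2.35. The three forming and breaking bonds have made 41% of their change in bond order on average.

Do the two bonds to H2 change in concert? Here, along the path O2-H2 and C4-H2 change together, and at the transition state, O2-H2 and C4-H2 are about equally far along.

Where between reactant and product does the structure lie, and is there an intermediate on the way? The path runs in one stage, and the transition state is central.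

How high is the barrier? Unless the sentence names something else, read every energy as electronic energy at ωB97M-V/def2-TZVP on geometries from B3LYP-D3(BJ)/def2-SVP in the gas phase and every barrier as measured from the complex of the two partners. The calculation gives a barrier of 18.8 kcal/mol in electronic energy above the complex of the two partners at ωB97M-V/def2-TZVP//B3LYP-D3(BJ)/def2-SVP in the gas phase.

Where does the step end? The computed path closes with a -23.4 kcal/mol reaction energy in electronic energy between the minima at the two ends of the path at ωB97M-V/def2-TZVP//B3LYP-D3(BJ)/def2-SVP in the gas phase.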